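`C[CH:7]=[N+:5]=[N-:3].CCC[C:6]#[N:4]>>CCC[C:6]1=[N:4][N:3]=[N:5][C@@H:7]1C`

`CC(=O)[CH:7]=[N+:5]=[N-:3].CCC[C:6]#[N:4]>>CCC[C:6]1=[N:4][N:3]=[N:5][C@H:7]1C(C)=O`

The two reactions shown share their class: either one, taken from left to right as drawn, is a 1,3-dipolar cycloaddition of a diazo compound to a cyano group.

The methyl member and the acetyl member have the same partner on the left-hand side: a propyl chain ending in the cyano group, whose carbon is C6 and whose nitrogen is N4. Beside it stands a diazo compound, the chain C7, N5, N3, with a positive formal charge on N5 and a negative one on N3. The right-hand side of each reaction is a single molecule, a five-membered ring built from C6, N4, N3, N5 and C7, and neither formal charge remains. Two bonds form, C7-C6 and N3-N4. C7-N5, drawn double on the left-hand side, drops to a single bond. C6-N4, drawn triple on the left-hand side, is double on the right-hand side. No two atoms bonded on the left-hand side are unbonded on the right-hand side. The one changed group is the substituent on C7: the methyl member carries a methyl group there, the acetyl member an acetyl group, bonded through its carbonyl carbon. On both sides this group sits directly on C7, an atom whose bonds change; on the right-hand side C7 is the ring atom between C6 and N5.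

A difference of 1.0 kcal/mol or less is too close to call; above that, the lower reaction energy is the more negative or less positive one; the reaction energies compared are electronic ones, from the single level B3LYP-D3(BJ)/def2-SVP; a reaction energy is, for both members, the difference between the separate, relaxed molecules of the two sides, left-hand side subtracted from right-hand side; the same structures, those optimised in the gas phase, are used in both media.

In the gas phase the reaction energy of the methyl member is -12.5 kcal/mol and that of the acetyl member -3.7 kcal/mol; the methyl member's reaction energy is the lower of the two, by 8.8 kcal/mol.

In a conductor-like polarizable continuum model of toluene the methyl member shows a reaction energy of -13.2 kcal/mol, the acetyl member one of -2.9 kcal/mol; the difference comes to 10.3 kcal/mol, and the lower value belongs to the methyl member.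

The difference, the acetyl member's reaction energy less the methyl member's, is itself a reaction energy: that of a formal exchange, the acetyl member's reaction run forwards and the methyl member's run backwards.

As the medium changes, the methyl member's reaction energy shifts by -0.7 kcal/mol, the acetyl member's by +0.8 kcal/mol; that takes the difference from +8.8 kcal/mol to +10.3 kcal/mol: a change of 1.5 kcal/mol.

For this class the count runs over 47 pairs, which draw on 39 reactions: signs aside, the median is 0.8 kcal/mol for a reaction energy's shift and 0.5 kcal/mol for a difference's change, and 1.3 kcal/mol bounds the change in eight pairs out of ten; ranking is possible in the gas phase for 38 pairs: in the conductor-like model of toluene the ranking comes out the same in 29, opposite in none, too close to call in 9; this pair was itself counted.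

Looking ahead to the next pair of this class, the difference in the conductor-like model of toluene can be put equal to the one in the gas phase, a rule that is off by 1.3 kcal/mol or less eight times out of ten; the lower member stays the lower in 29 of 38 pairs that can be ranked; single reaction energies are shifted more, but less than twice as much: 0.8 kcal/mol against 0.5 kcal/mol in the median; the counts compare one setting with the other and give no verdict on the continuum model.

In this pair the difference changes by 1.5 kcal/mol, outside the rule's 1.3 kcal/mol; and the methyl member keeps the lower reaction energy from the gas phase to the conductor-like model of toluene.

How often such an estimate holds was counted on some computed cases of the class; for further cases it may hold less often.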